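The bonds at stake carry the labels of `C[N@@+:2](c1cccc(F)c1)([CH2:1][C:6]#[CH:9])[O-:8]>>C[N:2](c1cccc(F)c1)[O:8][CH:9]=[C:6]=[CH2:1]`: C9-O8 has to be made and C1-N2 has to be broken. The step drawn here, read from left to right, is a [2,3] shift of propargylamine N-oxides to O-allenyl hydroxylamines. The reactant is a neutral molecule with formal charges on two adjacent atoms: N2 bears the positive charge and O8, its single-bonded neighbour, the negative one. Besides O8, N2 carries a methyl group, a phenyl ring with fluorine meta to the nitrogen, and the methylene carbon C1. With these four different groups, N2 is a stereocentre as drawn. C1 is joined to C6, and C6 is triple-bonded to the terminal carbon C9, which bears one hydrogen. In the product O8 is bonded to C9 and to N2, N2 is a neutral amine nitrogen with three groups, and both formal charges are gone. C6-C1 rises to a double bond and C9-C6 drops to a double bond, giving an allene across C9, C6 and C1 with a methylene end at C1. The geometries come from B3LYP-D3(BJ)/def2-SVP; the barriers, electronic energies in the gas phase, count from the reactant at its lowest located minimum. At B3LYP/def2-SVP this step's barrier is 12.3 kcal/mol, at B3LYP-D3(BJ)/def2-SVP 12.5 kcal/mol: a move by +0.2 kcal/mol. Among the 36 steps of its class computed alike the median move is 0.0 kcal/mol; between -1.3 kcal/mol and +0.3 kcal/mol lie eight of ten: this step lies inside that span. A small median move, 0.0 kcal/mol: the allowance is what to mind; for a next step of this class computed alike, add the class's median to its barrier at B3LYP/def2-SVP and allow 1.3 kcal/mol either way for the barrier at B3LYP-D3(BJ)/def2-SVP: among the steps counted the allowance covered eight of ten or more. This step's own barriers, 12.3 kcal/mol at B3LYP/def2-SVP and 12.5 kcal/mol at B3LYP-D3(BJ)/def2-SVP, differ by 0.2 kcal/mol; the class's median added gives a sum of 12.3 kcal/mol, 0.2 kcal/mol away: within the allowance. This step is itself among the 36 steps counted. B3LYP-D3(BJ)/def2-SVP puts this step's barrier too low: on the same geometries ωB97M-V/def2-TZVP gives 22.4 kcal/mol.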